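`N#C[c:8]1[cH:2][cH:9]o[cH:5]1.c1csc([CH:3]=[O:7])c1>>N#C[C:8]1=[CH:2][C@H:9]2O[C@@H:5]1[O:7][C@@H:3]2c1cccs1`

`CO[c:8]1[cH:2][cH:9]o[cH:5]1.c1csc([CH:3]=[O:7])c1>>CO[C:8]1=[CH:2][C@@H:9]2O[C@H:5]1[O:7][C@H:3]2c1cccs1`

The two reactions drawn here belong to one class: read from left to right, each is a hetero-Diels-Alder reaction of a diene with a heterodienophile.

Same in both reactions: the partner is a thiophene ring carrying an aldehyde group, with C3 as the aldehyde carbon and O7 as its oxygen. The diene is a furan ring with one substituent. C5 and C9 are the two carbons bonded to the ring oxygen, and C8 and C2 are the two between them, with C8 bonded to C5 and C2 bonded to C9. Two bonds form, C9-C3 and C5-O7, and no bond breaks outright. C3-O7 drops to a single bond, C9-C2 and C8-C5 each drop to a single bond, and C2-C8 rises to a double bond.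

The one change is the group on C8: a cyano group in the cyano member, a methoxy group in the methoxy member. C8 forms no new bond itself; it sits next to C5, an end of the diene. Each product is a bridged bicycle. A new six-membered ring runs through C9, C2, C8, C5, O7 and C3, the furan oxygen bridges C5 and C9, and the thiophene ring sits on C3.

The barriers are given in electronic energy, in the gas phase; at 1.0 kcal/mol or less a gap counts as too close to call; both members' barriers are counted from the separated molecules; both levels use one set of geometries, optimised at B3LYP-D3(BJ)/def2-SVP.

The cyano member's barrier stands at 28.3 kcal/mol and the methoxy member's at 26.5 kcal/mol at B3LYP-D3(BJ)/def2-SVP; between the two lies a gap of 1.8 kcal/mol, the methoxy member being the lower.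

The cyano member comes to a barrier of 32.0 kcal/mol at B3LYP-D3(BJ)/def2-TZVP, the methoxy member to one of 30.3 kcal/mol, a gap of 1.7 kcal/mol with the methoxy member as the lower.

Going from B3LYP-D3(BJ)/def2-SVP to B3LYP-D3(BJ)/def2-TZVP, the barrier of the cyano member moves by +3.7 kcal/mol, that of the methoxy member by +3.8 kcal/mol; the gap, the methoxy member's barrier less the cyano member's, goes from -1.8 kcal/mol to -1.7 kcal/mol: a move of 0.1 kcal/mol.

With 509 pairs of 516 reactions of this class counted, 3.8 kcal/mol is the median size of a barrier's move and 0.3 kcal/mol that of a gap's; eight of ten gaps move by 0.9 kcal/mol or less; of the 357 pairs whose gap is called at B3LYP-D3(BJ)/def2-SVP, the order at B3LYP-D3(BJ)/def2-TZVP is the same in 334, the reverse in 1 and too close to call in 22; the count takes in this pair too.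

As for a further pair of this class, carry the gap over from B3LYP-D3(BJ)/def2-SVP to B3LYP-D3(BJ)/def2-TZVP unchanged and allow 0.9 kcal/mol, which covers eight cases of ten; a single barrier is another matter: its median move, 3.8 kcal/mol, is at least twice the gap's, 0.3 kcal/mol; none of these numbers says how accurate either level is.

Here the gap moves by 0.1 kcal/mol, which is within the allowance of 0.9 kcal/mol; and the order stands: the lower barrier is the methoxy member's at B3LYP-D3(BJ)/def2-SVP and at B3LYP-D3(BJ)/def2-TZVP.

How often such an estimate holds was counted on some computed cases of the class; for further cases it may hold less often.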